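The bonds that have to be made and broken in this case are read from the labelled reaction `CC(=O)OC[C@@:7]1(c2ccccc2)[CH2:5][C:6](=O)[O:8]1>>CC(=O)OC[C:7](c1ccccc1)=[O:8].O=[C:6]=[CH2:5]`. As drawn, from left to right, this step is a [2+2] cycloreversion of a beta-lactone to a ketene and a carbonyl compound. On the left stands one molecule, the beta-lactone `CC(=O)OC[C@@]1(c2ccccc2)CC(=O)O1`; on the right stand two, the ketone `CC(=O)OCC(=O)c1ccccc1` and the ketene `C=C=O`.

The lactone ring holds four atoms: one oxygen and three carbons. Two bonds of that ring break. C5-C7 joins the ring methylene to the ring carbon that bears oxygen, and O8-C6 joins the ring oxygen to the lactone carbonyl carbon. As drawn, no bond forms between atoms that stand apart on the reactant side. The changes in bond order lie within two pairs of atoms that are already joined in the ring. C5-C6, a single bond in the lactone, rises to a double bond in the ketene. C7-O8, a single bond in the lactone, rises to a double bond in the ketone. The ring atoms thereby part into two pairs: C7 and O8 end up in one product molecule, C5 and C6 in the other.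

At C7 the reactant carries a phenyl ring and an acetoxymethyl arm, and this carbon is the one stereocentre of the drawing. On the product side C7 is a ketone carbon, and the stereocentre is gone. C5 bears two hydrogens and stands as the methylene end of the ketene, while C6 is its central carbon.

Throughout this class one molecule becomes two; each reaction energy is the difference between the separate, relaxed molecules of the two sides: what the product side has, less what the reactant side has; the level is B3LYP-D3(BJ)/def2-SVP in the gas phase, for geometries and harmonic frequencies too; free energies are for ideal gases at 298.15 K, each species at 1 atm. The electronic reaction energy of this step, 27.6 kcal/mol, becomes 10.9 kcal/mol in free energy: the correction amounts to -16.7 kcal/mol. -13.2 kcal/mol is the entropy term by itself: splitting one molecule into two trades vibration for translation and rotation; beside the entropy term stands -3.5 kcal/mol of zero-point energy and thermal enthalpy. Over all 8,144 computed steps in which one molecule becomes two, whatever their class, none larger than 24 non-hydrogen atoms, the middle one of the corrections is -15.1 kcal/mol; four in five stay between -17.1 kcal/mol and -13.3 kcal/mol; for a similar step of a class not counted here: take 15.1 kcal/mol off its electronic reaction energy; margin 2.0 kcal/mol. The margin is too narrow for some kinds of splitting, though, which take off about 18 kcal/mol. Set apart as this class, 167 counted steps show a median correction of -17.5 kcal/mol, with -18.4 kcal/mol to -16.9 kcal/mol for four in five; this step lies over that range. On a further step of the class the estimate of the reaction energy in free energy is its electronic reaction energy less 17.5 kcal/mol, give or take 0.9 kcal/mol, as far as that range reaches from the median; a margin here is on the correction alone, not on the reaction energy's own accuracy. Worked on this step, the rule by the count of molecules gives 12.5 kcal/mol; computed: 10.9 kcal/mol; 1.6 kcal/mol apart, inside the count's margin of 2.0 kcal/mol. The class's rule yields 27.6 kcal/mol less 17.5 kcal/mol, that is 10.1 kcal/mol, and leaves 0.8 kcal/mol to the computed 10.9 kcal/mol: inside the class's margin of 0.9 kcal/mol; the nearer estimate is the class's; since the class's margin is the longer side of the class's range, a step beyond the end nearer the median can still lie inside that margin.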